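`COC(=O)[N-:8][N+:2](C)=[CH2:6].COC(=O)OC[C:1]#[CH:3]>>COC(=O)OC[C:1]1=[CH:3][N:8](C(=O)OC)[N:2](C)[CH2:6]1`

`C[N+:2](=[CH2:6])[N-:8]C(=O)C(F)(F)F.COC(=O)OC[C:1]#[CH:3]>>COC(=O)OC[C:1]1=[CH:3][N:8](C(=O)C(F)(F)F)[N:2](C)[CH2:6]1`

Taken from left to right as drawn, each of the two reactions is a 1,3-dipolar cycloaddition of an azomethine imine to an alkyne.

The single change between the two structures lies in the group on the carbonyl carbon attached to N8: the methoxy member carries a methoxy group there, the trifluoromethyl member a trifluoromethyl group. Each left-hand side holds two molecules. One is the azomethine imine, in which a methylene carbon, C6, is double-bonded to N2; N2 bears a methyl group and a formal positive charge and is bonded to N8, which bears a formal negative charge and the carbonyl group. The other, common to both reactions, is a terminal alkyne: C1 and C3 share a triple bond, C3 carries a hydrogen, and C1 carries a methylene group linked through oxygen to a methyl carbonate. Each right-hand side is one neutral molecule with a five-membered ring. In both reactions two new bonds form, C6-C1 and N8-C3, and no bond between the labelled atoms is lost. C6-N2 drops to a single bond, and C1-C3 drops from a triple to a double bond. The formal charges on N2 and N8 are gone. The changed group stands on no atom whose bonds change: on the left-hand side and on the right-hand side alike, the carbonyl carbon lies between it and N8.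

Two reaction energies within 1.0 kcal/mol of each other are too close to call; otherwise the more negative one is named as the lower; what is compared throughout is the electronic reaction energy at B3LYP-D3(BJ)/def2-SVP; the four numbers rest on the structures optimised in the gas phase; both reaction energies are defined alike: the difference between the separate, relaxed molecules of the two sides, with the left-hand side subtracted.

In the gas phase, -72.5 kcal/mol is computed as the reaction energy of the methoxy member, -64.3 kcal/mol as that of the trifluoromethyl member: a difference of 8.2 kcal/mol, and the methoxy member lies lower.

In a conductor-like polarizable continuum model of acetonitrile the reaction energy of the methoxy member is -66.0 kcal/mol and that of the trifluoromethyl member -58.0 kcal/mol; the methoxy member's reaction energy is the lower of the two, by 8.0 kcal/mol.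

The trifluoromethyl member's reaction energy less the methoxy member's equals the energy of an exchange on paper, in which the trifluoromethyl member's reaction runs forwards and the methoxy member's backwards.

The step from the gas phase to the conductor-like model of acetonitrile changes the reaction energy of the methoxy member by +6.5 kcal/mol and that of the trifluoromethyl member by +6.3 kcal/mol: the difference goes from +8.2 kcal/mol to +8.0 kcal/mol, a change of 0.2 kcal/mol.

Within the class (263 counted pairs from 257 reactions), the median sizes are 5.7 kcal/mol for the shift of a reaction energy and 0.6 kcal/mol for the change of a difference; in eight pairs out of ten the change stays at 1.3 kcal/mol or less; 197 pairs can be ranked in the gas phase, and in the conductor-like model of acetonitrile the ranking is unchanged in 179, reversed in none and lost, as too close, in 18; this pair was itself counted for the class.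

If a further pair from the class is to be judged, no correction is applied: the difference in the gas phase is taken over in the conductor-like model of acetonitrile, and eight times out of ten that misses by 1.3 kcal/mol or less; of the 197 ranked pairs the ranking survives in 179; single reaction energies are shifted at least twice as much, 5.7 kcal/mol against 0.6 kcal/mol in the median; the 1.3 kcal/mol reflects how the differences scatter, not how accurate the continuum model is.

The rule, applied to this pair, misses by 0.2 kcal/mol, within the 1.3 kcal/mol allowed; the ranking is the same both times: the methoxy member lies lower in the gas phase and in the conductor-like model of acetonitrile.

How often such an estimate holds was counted on some computed cases of the class; for further cases it may hold less often.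

B3LYP-D3(BJ)/def2-SVP puts the gas-phase reaction energies too low: on the same geometries ωB97M-V/def2-TZVP gives -70.3 kcal/mol for the methoxy member and -61.2 kcal/mol for the trifluoromethyl member.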